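Look at the two molecules in `Fc1ccc([C:3]#[N+:8][S-:4])cc1.CS[CH:5]=[CH2:2]>>CS[C@H:5]1[C:3](c2ccc(F)cc2)=[N:8][S:4][CH2:2]1`, and ask what sits on each reacting atom. In the nitrile sulfide `Fc1ccc([C:3]#[N+:8][S-:4])cc1`, C3 carries a phenyl ring with a fluorine para to it, and a triple bond joins C3 to N8. N8 bears a formal plus charge. S4, bonded to N8, bears a formal minus charge and has no other neighbour. What do you have at that end of the molecule? A chain of three atoms, with the aryl group on its carbon end and a bare sulfur on the other.

Now the methyl vinyl sulfide `[CH2:2]=[CH:5]SC`. C5 and C2 share its double bond. C5 carries one hydrogen and the sulfur of the methylthio group, while C2 is a plain methylene end with two hydrogens. That second sulfur has two bonds as drawn on both sides of the reaction, one to C5 and one to the methyl group.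

Which end meets which? Read it off the product, `CS[C@@H:5]1[CH2:2][S:4][N:8]=[C:3]1c1ccc(F)cc1`. C3 is now bonded to C5, the carbon with the methylthio group, and S4 is bonded to C2, the methylene end. The product holds a five-membered ring of three carbons, one nitrogen and one sulfur. Going round it, you pass C5, C3, N8, S4 and C2, and then you are back at C5. Two bonds form in the same step: C3-C5 and S4-C2. And what becomes of the multiple bonds? C3-N8 drops to a double bond, and C5-C2 drops to a single bond. N8 and S4 stay joined by a single bond in both drawings, and the formal charges on them are gone in the product. C5 now has four different neighbours: a hydrogen, the methylthio sulfur, C3 and C2.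

No structure was relaxed in a solvent: each number there rests on single points at the gas-phase geometries and is set against the gas phase; energies are electronic, at B3LYP-D3(BJ)/def2-SVP, the barrier counted from the complex of the two partners; 0.5 kcal/mol or less counts as about the same. This cycloaddition has a barrier of 15.3 kcal/mol in the gas phase in the calculation. For acetonitrile, the conductor-like model raises the barrier by 1.6 kcal/mol; SMD raises it by 1.6 kcal/mol. For toluene, the conductor-like model raises the barrier by 0.8 kcal/mol; SMD raises it by 1.1 kcal/mol. In the conductor-like model the barrier comes out 0.8 kcal/mol higher in acetonitrile than in toluene. Charges are IAO charges. The labelled atoms are C3, N8 and S4 of the nitrile sulfide and C5 and C2 of the vinyl group: C3-C5 and S4-C2 form, C3-N8 drops to a double bond, and C5-C2 drops to a single bond. The labelled atoms bear about as much charge, whatever its sign, at the transition state as at the reactant end of the path. In every 100 steps computed alike whose labelled atoms bear about as much charge, signs aside, at the transition state, acetonitrile in the conductor-like model lowers the barrier in 47, raises it in 18 and leaves it about the same in 35: this step belongs to the 18 with the higher barrier; in SMD acetonitrile raises this step's barrier.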